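The forecaster could see the structures, the level and the medium, and it knew which bonds change. It could see no number of the calculation: no energy and no length. The reaction as drawn is `n1[c:9](c(/C=C/C(c2sc(cc2)Cl)=O)cc2cccc(C)c12)[Cl:5].C[S-:1]>>[S:1]([c:9]1c(/C=C/C(=O)c2sc(cc2)Cl)cc2cccc(C)c2n1)C.[Cl-:5]`.

The drawing shows an attack by an anion at an aromatic carbon that carries a halogen.

What can be read off the drawing? C9 is a ring carbon bonded to Cl5 and to the ring nitrogen, and its other ring neighbour bears the side chain with the ketone. S1 of the methanethiolate carries the negative charge. C9-S1 forms and C9-Cl5 breaks, with chloride as the second product.

How high should the barrier be? The forecaster reasoned that the ring nitrogen next to C9 could take up negative charge. It expected the conjugated ketone on the neighbouring carbon to spread that charge further towards the oxygen. It thought the chlorinated thiophene ring would add a further pull. The forecaster argued that counting from the bound partners would remove the advantage of ion-molecule attraction, so a real barrier should remain. It judged that a simpler ring with a thiolate would need more, and that the extended side chain should pull the barrier down.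

What should the two changing bonds look like at the saddle point? The forecaster pictured sulfur as substantially bonded to C9. It expected the bond to chlorine to be only moderately stretched. It expected the forming C9-S1 to stay long compared with the bond in the product. It reasoned that sulfur should have arrived while chloride should not yet have departed.

The energies come next. The scale is gas-phase electronic energy, from the complex of both partners, where nothing else is named. OrbMol v2 (a neural network potential) produced the energies and geometries.

How high does the barrier lie, then? The calculation returns a 7.4 kcal/mol barrier. The blind guess of 12.0 kcal/mol for the barrier proved 4.6 kcal/mol too high. One initial conformer underlies the barrier.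

How do the two sides of the step compare? The step comes with a -30.9 kcal/mol reaction energy, from one end of the path to the other, the products lying together as one complex.

Now the bonds. Wiberg bond orders and charges were computed with GFN2-xTB.

What does the bond to sulfur show? The optimised structures give C9-S1 of length 1.77 Å at the path's product end. Beside that stand a bond order of 0.38 for C9-S1 at the saddle and C9-S1 at 2.39 Å in the transition structure. The forecast of 2.20 Å for C9-S1 came out 0.19 Å too short.

And the bond to chlorine? The computed structures show C9-Cl5 of length 1.75 Å at the reactant end of the path. Alongside come a bond order of 0.89 for C9-Cl5 in the transition structure and C9-Cl5 at 1.81 Å at the saddle point. The guess of 1.95 Å for C9-Cl5 was 0.14 Å too long. The potential aims to copy ωB97M-V/def2-TZVPD. The energy of the saddle point was lowered by three tenths of a kcal/mol, to agree with DFT on similar steps.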